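`Clc1cccc([C:6]#[N+:2][N-:9][C:1]2=[C:4]([CH3:5])CCC2)c1`

C5 is a methyl carbon on the ring carbon C4, and C6 is a nitrile carbon that bears a benzene ring, in `Clc1cccc([C:6]#[N+:2][N-:9][C:1]2=[C:4]([CH3:5])CCC2)c1>>Clc1cccc(/[CH:6]=[N:2]/[N:9]=[C:1]2/CCC[C:4]2=[CH2:5])c1`. The step drawn here, read from left to right, is a [1,6] shift of hydrogen from a methyl group, cis to the dipole on the far carbon of the vinyl group, to the nitrile carbon of an N-vinyl nitrile imine, giving an azine. This shift is one of two rival steps of this nitrile imine, and this calculation does not show it to beat the other, ring closure to a 4H-pyrazole.

What is the molecule on the left? It is a nitrile imine, and its dipole runs through C6, N2 and N9. C6 is triple-bonded to N2, and its benzene ring has a chlorine meta to C6. N2 carries the formal positive charge and N9 the formal negative charge, with a single bond between them. N9 is bonded to C1, a vinyl carbon in a five-membered carbon ring. C1 is double-bonded to C4, the ring carbon that bears the methyl group, and the other three ring atoms are methylene groups.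

What is the molecule on the right? It is an azine with no formal charges. Its chain C6, N2, N9, C1 has double, single and double bonds in turn. C1 and C4 are neighbours in the ring, and each carries a double bond that points out of it: C1 to N9, C4 to C5.

Which bonds are new, and which are gone? H5-C6 is the new bond, and H5-C5 breaks as H5 passes from C5 to C6. C5-C4 rises to a double bond, and C1-N9 rises to a double bond. C4-C1 drops to a single bond. N2-C6 is drawn triple on the left and double on the right.

What sits at the two carbons that exchange H5? On the right, C5 is a methylene end with two hydrogens. C6 bears the former H5, the benzene ring and N2.

Both levels are run on one set of geometries, from B3LYP-D3(BJ)/def2-SVP; the energies are electronic, in the gas phase; a reaction energy is the difference between the reactant and the product, each at its lowest located minimum. This step's reaction energy reads -21.5 kcal/mol at B3LYP-D3(BJ)/def2-SVP and -29.0 kcal/mol at ωB97M-V/def2-TZVP: the reaction energy shifts by -7.5 kcal/mol. Within the class, over 99 counted steps, the same change of level shifts the reaction energy by -7.2 kcal/mol in the median, by -8.6 kcal/mol to -5.9 kcal/mol in eight of ten; among those counted, this step lies inside that span. Given a further step of the class, the class's rule gives that step's reaction energy at ωB97M-V/def2-TZVP as the one at B3LYP-D3(BJ)/def2-SVP less 7.2 kcal/mol, allowing 1.4 kcal/mol (how far that span reaches from its median); that margin is on the change of level alone. For this step the rule yields -21.5 kcal/mol less 7.2 kcal/mol, that is -28.7 kcal/mol, against -29.0 kcal/mol at ωB97M-V/def2-TZVP; the two values lie 0.3 kcal/mol apart, inside the margin; without the median shift the two values lie 7.5 kcal/mol apart.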